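`C[C:1](=[O:2])[C:6](C1OCCO1)=[C:9]=[O:8].C[C:10]#[C:7]C`

Two bonds have to be made, O2-C10 and C9-C7, in the reaction `C[C:1](=[O:2])[C:6](C1OCCO1)=[C:9]=[O:8].C[C:10]#[C:7]C>>C[c:1]1[o:2][c:10](C)[c:7](C)[c:9](=[O:8])[c:6]1C1OCCO1`. The step drawn here, read from left to right, is a [4+2] cycloaddition of an alpha-oxoketene with an alkyne to a 4H-pyran-4-one. No bond is broken outright in the drawn change: the other bonds that alter stay between their atoms and change in order. The ketene partner, `C[C:1](=[O:2])[C:6](C1OCCO1)=[C:9]=[O:8]`, has C6 doubly bonded to C9, and C9 doubly bonded to O8. C6 bears two further substituents. One is an acetyl group, in which the carbonyl carbon C1 carries a methyl group and a double bond to O2. The other is a dioxolane ring, joined to C6 through the ring carbon that stands between its two oxygen atoms; none of the bonds of this ring is among those that change. The alkyne partner, `C[C:10]#[C:7]C`, has C10 and C7 joined by a triple bond, and each of these carbons carries one methyl group. Read from O2 to C9, the ketene offers a four-atom unit: the double bond O2-C1, the single bond C1-C6 and the double bond C6-C9. O2 and C9 are its two ends, and the alkyne joins C10 to O2 and C7 to C9. O2-C1 drops to a single bond, C1-C6 rises to a double bond, C6-C9 drops to a single bond, and C10-C7 drops to a double bond. The product `C[c:1]1[o:2][c:10](C)[c:7](C)[c:9](=[O:8])[c:6]1C1OCCO1` holds a new six-membered ring with one ring oxygen. O2 now bears C1 and C10, C9 is a ring carbonyl carbon bearing O8, and C1, C10 and C7 each still carry a methyl group, while C6 still carries the dioxolane ring. The geometries come from B3LYP-D3(BJ)/def2-SVP; the barriers, electronic energies in the gas phase, count from the separated molecules. From B3LYP-D3(BJ)/def2-SVP to B3LYP-D3(BJ)/def2-TZVP this step's barrier goes from 16.3 kcal/mol to 20.2 kcal/mol: by +3.9 kcal/mol. Over 127 steps of the class, computed alike, that change has a median of +3.4 kcal/mol; its middle eight tenths run from +2.9 kcal/mol to +4.1 kcal/mol: this step lies inside that span. A next step of this class computed alike: its barrier at B3LYP-D3(BJ)/def2-SVP plus the class's median, give or take 0.7 kcal/mol, is what to expect at B3LYP-D3(BJ)/def2-TZVP: it held in eight of ten or more of these steps. On this step itself 16.3 kcal/mol with the median added gives 19.7 kcal/mol, 0.5 kcal/mol from the 20.2 kcal/mol at B3LYP-D3(BJ)/def2-TZVP: within that allowance; taken as it is, the barrier at B3LYP-D3(BJ)/def2-SVP misses that at B3LYP-D3(BJ)/def2-TZVP by 3.9 kcal/mol; this step is itself among the 127 steps counted.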